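`CN(C)C(=O)[C@@:1]1(C(F)(F)F)[CH2:9][C:7](=O)[O:6]1`

What must happen to the bonds C9-C1, O6-C7, C9-C7 and C1-O6 in the step `CN(C)C(=O)[C@@:1]1(C(F)(F)F)[CH2:9][C:7](=O)[O:6]1>>CN(C)C(=O)[C:1](C(F)(F)F)=[O:6].O=[C:7]=[CH2:9]`? The step drawn here, read from left to right, is a [2+2] cycloreversion of a beta-lactone to a ketene and a carbonyl compound. C9-C1 and O6-C7 break. No new bond joins two atoms that were unbonded in the reactant: the two remaining changes lie in bonds already present. C9-C7 rises to a double bond, and C1-O6 rises to a double bond.

The reactant `CN(C)C(=O)[C@@:1]1(C(F)(F)F)[CH2:9][C:7](=O)[O:6]1` is one neutral molecule built on a four-membered ring whose members, in order, are C1, C9, C7 and O6. C1 carries no hydrogen: its four bonds go to O6, C9, the trifluoromethyl group and the carbonyl carbon of the dimethylamide group, and it is a stereocentre as drawn. The nitrogen of the dimethylamide group bears two methyl groups. C9 is a ring methylene with two hydrogens. C7 is the ring carbonyl carbon, with a double bond to an oxygen outside the ring. O6 is the ring oxygen that links C7 to C1.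

Two neutral molecules come out of the step. In `CN(C)C(=O)[C:1](=[O:6])C(F)(F)F` the new double bond C1-O6 makes C1 a ketone carbon, which bears the trifluoromethyl group and the dimethylamide group and is no stereocentre. In `[CH2:9]=[C:7]=O` the new double bond C9-C7 completes the ketene, with C7 holding the oxygen from outside the ring and C9 its two hydrogens.

Geometries from B3LYP-D3(BJ)/def2-SVP; on them electronic energies in the gas phase, barriers from the reactant at its lowest located minimum. Between B3LYP/def2-SVP and B3LYP-D3(BJ)/def2-SVP this step's barrier moves by -0.5 kcal/mol: from 52.8 kcal/mol to 52.3 kcal/mol. Among the 161 steps of its class computed alike the median move is -0.6 kcal/mol; between -1.1 kcal/mol and 0.0 kcal/mol lie eight of ten: this step lies inside that span. A next step of this class computed alike: its barrier at B3LYP/def2-SVP plus the class's median, give or take 0.6 kcal/mol, is what to expect at B3LYP-D3(BJ)/def2-SVP: it held in eight of ten or more of these steps. For this step too the sum came within the allowance: 52.2 kcal/mol, 0.1 kcal/mol from its barrier at B3LYP-D3(BJ)/def2-SVP.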